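In `COC(=O)[C:3]([C:8](C[Si](C)(C)C)=[CH2:6])=[N+:1]=[N-:4]>>COC(=O)[C:3]1=[C:8](C[Si](C)(C)C)[CH2:6][N:4]=[N:1]1`, the diazo carbon C3 carries a methyl ester group and is joined by a single bond to C8. C8 is an alkene carbon: it bears the trimethylsilylmethyl group and is double-bonded to the methylene end C6, which has two hydrogens and C8 as its only neighbours. A methylene carbon links the silicon atom to C8, and the three methyl groups sit on silicon. The diazo group is the chain C3, N1, N4, with double bonds along it as drawn, a formal positive charge on N1 and a formal negative charge on N4. Read from one end to the other, the reacting skeleton is an open chain of five atoms: N4, N1, C3, C8, C6. Its two ends are the terminal nitrogen N4 and the methylene carbon C6. These two atoms bond in the product `COC(=O)[C:3]1=[C:8](C[Si](C)(C)C)[CH2:6][N:4]=[N:1]1`. C6-N4 is the new bond, and it closes a five-membered ring made of three carbons and two adjacent nitrogens. No bond breaks as drawn, and both nitrogen atoms stay in the molecule, so the product is an isomer of the reactant. In the ring, C3 still carries the ester group and C8 still carries the trimethylsilylmethyl group, and these two carbons now share the ring's carbon-carbon double bond. C6 has become a ring methylene between C8 and N4, N4 and N1 are joined by a double bond, and N1 is joined to C3 by a single bond. The formal charges of the diazo group are absent from the product as drawn. How high is the barrier to this ring closure? Energies are electronic, at B3LYP-D3(BJ)/def2-SVP; the barrier is counted from the minimum at the reactant end of the path; each number in a solvent rests on single points at the gas-phase geometries and is set against the gas phase; 0.5 kcal/mol or less counts as about the same. The calculation gives the closure a barrier of 23.3 kcal/mol in the gas phase. In acetonitrile the conductor-like model lowers the barrier by 1.0 kcal/mol and SMD lowers it by 1.4 kcal/mol. In toluene the conductor-like model lowers the barrier by 0.5 kcal/mol and SMD lowers it by 0.7 kcal/mol: the first counts as about the same as in the gas phase. Between the two solvents in the conductor-like model the barrier differs by 0.5 kcal/mol, which counts as about the same. The charges are IAO charges. The labelled atoms are N1 and N4 of the diazo group, the diazo carbon C3, and the alkene carbons C8 and C6; at these atoms C6-N4 forms, C8-C3 rises to a double bond and C6-C8 drops to a single bond. The labelled atoms bear 0.18 e less charge, whatever its sign, at the transition state than at the reactant end of the path. Of every 100 steps computed alike whose labelled atoms bear over 0.10 e less charge, signs aside, at the transition state, acetonitrile in the conductor-like model lowers the barrier in 31, leaves it about the same in 36 and raises it in 33: this step is one of the 31 with the lower barrier; in SMD acetonitrile lowers this step's barrier.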